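`CCO[C:10]1=[CH:4][CH2:8][S:3](=O)(=O)[CH2:9][CH:7]=[CH:6]1>>CCO/[C:10]([CH:4]=[CH2:8])=[CH:6]/[CH:7]=[CH2:9].O=[S:3]=O`

`N#Cc1cccc([C:10]2=[CH:4][CH2:8][S:3](=O)(=O)[CH2:9][CH:7]=[CH:6]2)c1>>N#Cc1cccc(/[C:10]([CH:4]=[CH2:8])=[CH:6]/[CH:7]=[CH2:9])c1.O=[S:3]=O`

One class holds both reactions shown: taken from left to right as drawn, either one is a cheletropic loss of sulfur dioxide from a 2,7-dihydrothiepine 1,1-dioxide to a hexa-1,3,5-triene whose middle double bond is cis along the chain.

The ethoxy member and the 3-cyanophenyl member have the same seven-membered ring on the left-hand side: S3, carrying two oxygens, is bonded to the methylene carbons C8 and C9, and the ring runs on through C4, C10, C6 and C7, with double bonds at C4-C10 and C6-C7. The right-hand side of each reaction holds two separate molecules: sulfur dioxide, and an open chain of six carbons in the sequence C8, C4, C10, C6, C7, C9.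

The bonds C8-S3 and C9-S3 are gone, and S3 with its two oxygens is bonded to no carbon. The right-hand side joins no pair of atoms that is unjoined on the left. Along the chain, C4-C10 and C6-C7 each drops to a single bond, while C8-C4, C10-C6 and C7-C9 each rises to a double bond.

The one group that is changed is the group on C10. In the ethoxy member it is an ethoxy group, bonded through its oxygen; in the 3-cyanophenyl member it is a benzene ring, bonded through a ring carbon, with the cyano group meta to that position. On both sides the group stands on C10 itself, an atom whose bonds to C4 and C6 change. C8 lies two bonds from C10, and C9 lies three bonds from it on the left-hand side by way of C6 and C7.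

A difference of 1.0 kcal/mol or less is too close to call; above that, the lower reaction energy is the more negative or less positive one; the four reaction energies are electronic energies, computed for the gas phase; right-hand side less left-hand side, taken between the separate, relaxed molecules of the two sides: that is either member's reaction energy; at neither level is a structure relaxed again: reactants and products stand as optimised at B3LYP-D3(BJ)/def2-SVP.

At B3LYP-D3(BJ)/def2-SVP the reaction energy of the ethoxy member is 11.8 kcal/mol and that of the 3-cyanophenyl member 13.1 kcal/mol: the ethoxy member is lower in reaction energy by 1.3 kcal/mol.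

At B3LYP-D3(BJ)/def2-TZVP, 15.8 kcal/mol is computed as the reaction energy of the ethoxy member, 16.5 kcal/mol as that of the 3-cyanophenyl member: too close to call, the difference being 0.7 kcal/mol.

The 3-cyanophenyl member's reaction energy less the ethoxy member's equals the energy of an exchange on paper, in which the 3-cyanophenyl member's reaction runs forwards and the ethoxy member's backwards.

Between B3LYP-D3(BJ)/def2-SVP and B3LYP-D3(BJ)/def2-TZVP the shifts in reaction energy are +4.0 kcal/mol for the ethoxy member, +3.4 kcal/mol for the 3-cyanophenyl member; the difference between the two changes by 0.6 kcal/mol, from +1.3 kcal/mol to +0.7 kcal/mol.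

For this class the count runs over 128 pairs, which draw on 92 reactions: a pair's difference changes by a median of 0.4 kcal/mol, against 3.4 kcal/mol for a reaction energy alone, both as sizes; in eight pairs out of ten the change is 0.8 kcal/mol or less; a lower member can be named at B3LYP-D3(BJ)/def2-SVP in 82 pairs: at B3LYP-D3(BJ)/def2-TZVP the same member is lower in 71, the other in none, and the call is too close in 11; that count includes this pair.

In the case of one more pair from this class, estimate the difference at B3LYP-D3(BJ)/def2-TZVP by the one at B3LYP-D3(BJ)/def2-SVP; eight times out of ten the two lie within 0.8 kcal/mol; in 71 of the 82 ranked pairs the lower member stays the same; the 0.4 kcal/mol of a difference compares with 3.4 kcal/mol for a reaction energy on its own: at least double; agreement between the two settings is counted; the accuracy of either level is a separate matter.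

This pair: a change of 0.6 kcal/mol in the difference, within the 0.8 kcal/mol that covers eight pairs in ten; the ranking that can be given at B3LYP-D3(BJ)/def2-SVP, with the ethoxy member lower, is too close to call at B3LYP-D3(BJ)/def2-TZVP.

How often such an estimate holds was counted on some computed cases of the class; for further cases it may hold less often.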